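Start with what is drawn. The amine `CCC[NH2:8]` carries a propyl chain on N8, and N8 also bears the hydrogen H8 that will move. The partner `[NH:1]=[O:6]` is small: N1 is double-bonded to O6 and carries one hydrogen of its own, nothing else. The product `CCC[NH:8][NH:1][OH:6]` has the chain, then N8, then N1, then O6 with the former H8 on it. In full the step is `CCC[NH2:8].[O:6]=[NH:1]>>CCC[NH:8][NH:1][OH:6]`.

Three bonds change as drawn. N1-N8 forms. O6-H8 forms. N8-H8 breaks. The double bond N1-O6 drops to a single bond. The atoms N8, N1, O6 and H8 make up a ring of four atoms at the transition state.

What would one expect from these structures alone? The forecaster reasoned that the attack of N8 on N1 is what drives the step. It reasoned that O6 would be a poor place for H8 until charge has built up on it, so N1-N8 should change before O6-H8. The forecaster pictured a run in two stages through a single transition state: the nitrogen-nitrogen bond would be made, and then the hydrogen would slide across to oxygen. It judged the heavy atoms to be roughly midway at the top with the hydrogen transfer still to come, and so it expected a central transition state. On the height, the forecaster argued that the nitrogen of the small partner is a good target and that the propyl group should make N8 a better attacker. The forecaster thought both effects would offset the cost of the four-membered ring, and it expected a climb below that of an amine adding to an ordinary double bond.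

Now follow the path from the reactant end. Two conventions are needed for that. For the energies, the level is B3LYP-D3(BJ)/def2-SVP in the gas phase and the energies are given in electronic energy, unless something else is named; a barrier is counted from the complex of the two partners. For the bonds, bond orders are Wiberg bond orders in the IAO basis and charges are IAO charges.

Look at a point on the way up and ask where the two nitrogens stand and whether H8 still sits on N8: 26% into the stretch of the path in which the bonds change, the electronic energy at B3LYP-D3(BJ)/def2-SVP in the gas phase stands at 11.3 kcal/mol above the complex of the two partners; N1-N8 is 1.95 Å long (bond order 0.34), O6-H8 is 2.24 Å long (0.01), N8-H8 is 1.02 Å long (0.90).

Where does each bond pass the middle of its change? For the nitrogen-nitrogen bond, N1-N8 reaches half of its change at 46% of the stretch of the path in which the bonds change. For the bond to oxygen, O6-H8 reaches half of its change at 80% of that stretch. On the sequence: the blind forecast that N1-N8 would change before O6-H8 along the path holds: along the path O6-H8 lags behind N1-N8. On the shape of the path: the forecast that the path would run in two stages does not hold: along the path the bonds change in one stage.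

Next comes the top. According to the calculation, the transition state comes at 75% of the stretch of the path in which the bonds change. On its position: the blind forecast that the transition state would be central holds: judged by how far the bond changes have come, the transition state is central.

How high is that top? The calculation gives a barrier of 35.2 kcal/mol in electronic energy above the complex of the two partners at B3LYP-D3(BJ)/def2-SVP in the gas phase. With the second method on the same geometries it gives a barrier of 33.0 kcal/mol in electronic energy above the complex of the two partners at ωB97M-V/def2-TZVP//B3LYP-D3(BJ)/def2-SVP in the gas phase. On the height: the blind forecast of 24.0 kcal/mol for the barrier in electronic energy above the complex of the two partners at B3LYP-D3(BJ)/def2-SVP in the gas phase lies 11.2 kcal/mol under the calculated value.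

What remains is the product end, where the thing to look at is where H8 has come to rest and how the two nitrogens are joined: 99% into the stretch of the path in which the bonds change, the electronic energy at B3LYP-D3(BJ)/def2-SVP in the gas phase stands at 2.1 kcal/mol above the complex of the two partners; N1-N8 is 1.47 Å long (bond order 1.01), O6-H8 is 0.99 Å long (0.78), N8-H8 is 1.78 Å long (0.10).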